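The bonds to be broken in `CC(=O)[C@]1(C)C[C@@H:3]2[CH:7]=[CH:8][C@H:6]1[C:4](=O)[O:2]2>>O=[C:4]=[O:2].CC(=O)[C@]1(C)C[CH:3]=[CH:7][CH:8]=[CH:6]1` are C6-C4 and C3-O2.

As drawn, from left to right, this step is a retro-Diels-Alder loss of carbon dioxide from the bicyclic adduct of a 2-pyrone and an alkene.

The reactant `CC(=O)[C@]1(C)C[C@@H:3]2[CH:7]=[CH:8][C@H:6]1[C:4](=O)[O:2]2` is a bicycle: a six-membered carbon ring holding the C7-C8 double bond, spanned from C3 to C6 by a lactone bridge of O2 and C4. C4 is the lactone carbonyl carbon, bonded to C6 and to the ring oxygen O2. C3 carries one hydrogen and is bonded to O2, C7 and a ring methylene. C6 carries one hydrogen and is bonded to C4, C8 and the ring carbon that bears an acetyl group and a methyl group. C4 departs with its carbonyl oxygen and O2 as `O=[C:4]=[O:2]`, and O2-C4 gains double-bond character. C7-C3 rises to a double bond, C6-C8 rises to a double bond, and C8-C7 drops to a single bond. The second product, `CC(=O)[C@@]1(C)C=CC=CC1`, is a cyclohexadiene.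

All barriers rest on electronic energies from B3LYP-D3(BJ)/def2-SVP; nothing was optimised in a solvent model: the gas-phase geometries are kept, and the energy in such a model is computed on them as they are; every barrier is taken from the reactant at its lowest located minimum. This step's barrier stands at 28.6 kcal/mol in a conductor-like polarizable continuum model of acetonitrile and at 28.9 kcal/mol in the SMD (solvation model based on density) continuum model of acetonitrile: the change of model shifts the barrier by +0.3 kcal/mol. Among the steps counted for the class, 400 in all, the barrier shifts by a median of +0.3 kcal/mol, in eight of ten steps by +0.1 kcal/mol to +0.4 kcal/mol; this step is one of the counted; it lies within that span. Turning to a further step of this class, the estimate of the barrier in the SMD model of acetonitrile is the value in the conductor-like model of acetonitrile plus 0.3 kcal/mol; that estimate has a margin of 0.2 kcal/mol, the span's greatest distance from the median; such a margin leaves each model's own error aside; the margin of this class is larger than half of its median shift (0.2 kcal/mol against 0.3 kcal/mol): in eight of ten counted steps the barrier shifts the same way, by +0.1 kcal/mol at one end and +0.4 kcal/mol at the other. For the step at hand, 28.6 kcal/mol plus 0.3 kcal/mol gives 28.9 kcal/mol, the very value computed in the SMD model of acetonitrile, to the tenth; with nothing added the gap would be 0.3 kcal/mol. On the same geometries the more reliable ωB97M-V/def2-TZVP puts this step's gas-phase barrier 7.1 kcal/mol higher than B3LYP-D3(BJ)/def2-SVP does.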